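`CC(C)[C:6](C)([CH3:5])[O:3][CH:1]=[O:8]>>CC(C)[C:6](C)=[CH2:5].[O:3]=[CH:1][OH:8]`

`C[C:6](C(F)(F)F)([CH3:5])[O:3][CH:1]=[O:8]>>C[C:6](C(F)(F)F)=[CH2:5].[O:3]=[CH:1][OH:8]`

As drawn, from left to right, either reaction is an ester pyrolysis (syn elimination of an acid from a carboxylic or carbonic ester).

The single change between the two structures sits on C6: the isopropyl member has an isopropyl group on this carbon, and the trifluoromethyl member has a trifluoromethyl group there. Each reactant is a formate ester of a tertiary alcohol. O3 joins C6 to the formyl carbon C1, which carries a double bond to O8. Besides O3 and the changed group, C6 bears one plain methyl group and the methyl carbon C5, and H5 is one of the hydrogens on C5. The same bonds change in both reactions. H5-O8 forms, H5-C5 breaks and C6-O3 breaks. C5-C6 rises to a double bond, O3-C1 rises to a double bond and C1-O8 drops to a single bond. At the transition state, H5, C5, C6, O3, C1 and O8 form a ring of six atoms. The changed group stands directly on C6, an atom that loses a bond. Each reaction gives two products: formic acid, the same in both, and a terminal alkene with its double bond between C5 and C6, where C6 bears the plain methyl group and the changed group.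

Both kinds of energy are computed on one set of geometries, optimised at B3LYP-D3(BJ)/def2-SVP, with the harmonic frequencies from there; which barrier is the lower is said only for gaps over 1.0 kcal/mol; all barriers here come from one level, B3LYP-D3(BJ)/def2-SVP, in the gas phase; both members' barriers are counted from the reactant at its lowest located minimum; for the free energies every molecule counts as an ideal gas at 1 atm and 298.15 K. In electronic energy, the isopropyl member has a barrier of 38.7 kcal/mol and the trifluoromethyl member one of 45.7 kcal/mol; between the two lies a gap of 7.0 kcal/mol, the isopropyl member being the lower. The isopropyl member comes to a barrier of 33.6 kcal/mol in free energy, the trifluoromethyl member to one of 40.8 kcal/mol: the isopropyl member has the lower barrier, by 7.2 kcal/mol. From electronic energy to free energy the isopropyl member's barrier moves by -5.1 kcal/mol and the trifluoromethyl member's by -4.9 kcal/mol; the gap, the trifluoromethyl member's barrier less the isopropyl member's, goes from +7.0 kcal/mol to +7.2 kcal/mol: a move of 0.2 kcal/mol. Over 195 counted pairs, made of 216 reactions of this class, 4.7 kcal/mol is the median size of a barrier's move and 0.5 kcal/mol that of a gap's; eight of ten gaps move by 1.1 kcal/mol or less; of the 136 pairs whose gap is called in electronic energy, the order in free energy is the same in 125, the reverse in none and too close to call in 11; this pair is among those counted. If a further pair of this class is in question, the gap in electronic energy stands for the gap in free energy, give or take 1.1 kcal/mol in eight cases of ten; against a gap's 0.5 kcal/mol, a barrier's own median move is 4.7 kcal/mol: twice as much or more; these numbers leave aside how near the harmonic treatment comes to the truth. This pair's gap moves by 0.2 kcal/mol, within the allowance of 1.1 kcal/mol; and the order stands: the lower barrier is the isopropyl member's in electronic energy and in free energy.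

How often such an estimate holds was counted on some computed cases of the class; for further cases it may hold less often.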